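The first molecule, `C/[N+:4]([O-:5])=[CH:8]/C1CC1`, has a methyl group on N4, which carries the formal positive charge. O5 is bound to N4 alone and carries the formal negative charge. C8 is joined to N4 by a double bond and bears a cyclopropyl ring and one hydrogen. The second molecule, `C[C:6]#[C:9]C`, has C6 and C9 joined by a triple bond, and each of the two bears one methyl group.

Drawn as a whole, the step is `C/[N+:4]([O-:5])=[CH:8]/C1CC1.C[C:6]#[C:9]C>>C[N:4]1[O:5][C:9](C)=[C:6](C)[C@H:8]1C1CC1`.

As drawn, from left to right, this step is a 1,3-dipolar cycloaddition of a nitrone to an alkyne.

Set side by side, the two ends of the drawing show two bonds that form: C8-C6 and O5-C9. C8-N4 drops to a single bond. C6-C9 is drawn triple on the left and double on the right. The molecule on the right holds a five-membered ring. In that ring, N4 is bound to O5 and C8 and keeps its methyl group, C9 holds O5 and a methyl group, C6 holds C8 and a methyl group, and C8 keeps the cyclopropyl ring and its hydrogen. The formal charges on N4 and O5 are gone from the drawing.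

From here on the numbers come from the calculation. The level is B3LYP-D3(BJ)/def2-SVP in the gas phase, the energies are given in electronic energy and a barrier is counted from the complex of the two partners, unless something else is named. By bond order is meant the Wiberg bond order in the IAO basis.

The pairs to watch are C8 with C6 and O5 with C9. How far apart do they stand near the reactant end? 1% into the stretch of the path in which the bonds change, the electronic energy at B3LYP-D3(BJ)/def2-SVP in the gas phase stands at 10.1 kcal/mol above the complex of the two partners; C8-C6 is 2.68 Å long (bond order 0.05), O5-C9 is 2.51 Å long (0.06).

Where does the transition state lie? 39% of the stretch of the path in which the bonds change lies before the transition state.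

How high does it stand? The calculation gives a 20.3 kcal/mol barrier at B3LYP-D3(BJ)/def2-SVP in the gas phase, in electronic energy, above the complex of the two partners. Right beside it stands a 22.6 kcal/mol barrier at ωB97M-V/def2-TZVP//B3LYP-D3(BJ)/def2-SVP in the gas phase, in electronic energy, above the complex of the two partners.

Is this transition state early or late? Early or late is judged here by the bond orders: on average the two forming bonds have come 31% of their way at the transition state (early under 40%, late over 60%), which makes it early; the place on the way, in per cent of the stretch, is a second measure. The path has a single stage.

How long are C8-C6 and O5-C9 toward the close of the stretch? 97% into the stretch of the path in which the bonds change, the electronic energy at B3LYP-D3(BJ)/def2-SVP in the gas phase stands at 26.7 kcal/mol below the complex of the two partners; C8-C6 is 1.57 Å long (bond order 0.94), O5-C9 is 1.45 Å long (0.96). The point at 97% of that stretch is not the path's end: its energy stands 11.8 kcal/mol above the minimum at the product end of the path. For the step, the calculation finds a -38.5 kcal/mol reaction energy at B3LYP-D3(BJ)/def2-SVP in the gas phase, in electronic energy, between the minima at the two ends of the path.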